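Let us put the reactant on the board, `[H]/[N:3]=[CH:7]\[C:8](=O)[CH2:5][CH3:9]`, and read off what sits where. C8 is a ketone carbon. On one side it carries the ethyl group, the methylene C5 and then the methyl carbon C9, which bears H9. On the other side it carries C7, and C7 is doubly bonded to the imine nitrogen N3, which has one hydrogen of its own. The products are `[CH2:9]=[CH2:5]` and `[NH2:3][CH:7]=[C:8]=O`. So we can write down what has to happen. N3-H9 forms. C9-H9 breaks. C5-C8 breaks. C5-C9 rises to a double bond, and that pair of carbons leaves as the alkene. C8-C7 rises to a double bond, and C7-N3 drops to a single bond. If we count round through H9, C9, C5, C8, C7 and N3, we have the six reacting atoms that make up the ring at the transition state.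

What would one say from the drawing alone? The forecaster pictured a cyclic shift with no intermediate, so it expected a path in one stage. The forecaster reasoned that trading a ketone and a saturated ethyl group for an alkene and a cumulated product should cost a good deal of energy. From that it expected a high barrier, and it expected a late transition state. On the sequence, the forecaster thought that C5-C8 would stretch before C9-H9 gives way. It reasoned that H9 should become acidic enough to be handed to N3 only once the carbon-carbon cleavage has progressed.

Now we walk along the path. Two conventions go on the board before any number: by bond order is meant the Wiberg bond order in the IAO basis, by charge the IAO charge, and what follows is electronic energy at B3LYP-D3(BJ)/def2-SVP in the gas phase wherever nothing else is named, with each barrier counted from the minimum at the reactant end of the path.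

We stop on the reactant side and look at the three bonds that are made or broken outright, asking how close H9 stands to N3 and how long the bond from C8 to the ethyl group is: at 24% of the stretch of the path in which the bonds change the electronic energy at B3LYP-D3(BJ)/def2-SVP in the gas phase is 36.6 kcal/mol above the minimum at the reactant end of the path, with N3-H9 at 1.71 Å (bond order 0.09), C9-H9 at 1.11 Å (0.86), C5-C8 at 1.84 Å (0.78).

Where is the top? The climb comes out as a barrier of 60.8 kcal/mol in electronic energy above the minimum at the reactant end of the path at B3LYP-D3(BJ)/def2-SVP in the gas phase. A single-point energy on the same geometry yields a barrier of 68.2 kcal/mol in electronic energy above the minimum at the reactant end of the path at ωB97M-V/def2-TZVP//B3LYP-D3(BJ)/def2-SVP in the gas phase. As to the height, the blind forecast of 55.0 kcal/mol for the barrier in electronic energy above the minimum at the reactant end of the path at B3LYP-D3(BJ)/def2-SVP in the gas phase lies 5.8 kcal/mol under the calculated value.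

For the location of the saddle point along this stretch, the transition state lies at 56% of the stretch of the path in which the bonds change. The blind forecast that the transition state would be late holds: judged by how far the bond changes have come, the transition state is late.

Which of the two breaking bonds goes ahead of the other? Here we can set the midpoints side by side: C5-C8 reaches half of its change at 52% of the stretch of the path in which the bonds change, and C9-H9 reaches half of its change at 52% of that stretch. The sequence: the blind forecast that C5-C8 would change before C9-H9 along the path stays open: the calculation does not settle it.

Is there any resting place on the way over? The forecast that the path would run in one stage holds: the path runs in one stage.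

What remains is the product end. There we look at the same three contacts again, with the alkene fragment and the aminoketene fragment drawn apart on the board: at 99% of the stretch of the path in which the bonds change the electronic energy at B3LYP-D3(BJ)/def2-SVP in the gas phase is 46.8 kcal/mol above the minimum at the reactant end of the path, with N3-H9 at 1.03 Å (bond order 0.86), C9-H9 at 2.02 Å (0.05), C5-C8 at 2.45 Å (0.08).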